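`FC(F)(F)[N+:9](=[O:1])[O-:3].COC(=O)[CH:2]=[CH2:4]`

How high is the barrier for adding this nitro compound across the acrylate, when one saddle point seems to carry several numbers?

Let us start with the drawing. N9 carries the trifluoromethyl group and the two oxygens O1 and O3. On the other partner, C2 carries the ester group and C4 is a methylene end. Written out in full, the step is `FC(F)(F)[N+:9](=[O:1])[O-:3].COC(=O)[CH:2]=[CH2:4]>>COC(=O)[C@H:2]1[O:3][N:9](C(F)(F)F)[O:1][CH2:4]1`. O1-C4 forms and O3-C2 forms, so the drawn product holds a ring of five atoms: C2, O3, N9, O1 and C4. The transition state is endo, with the ester carbonyl group s-cis to the reacting C2-C4 double bond.

Here is what a forecaster expected from these structures alone. The forecaster reasoned that the nitro group would be a reluctant partner because its delocalization over both oxygens would be sacrificed as the ring formed. The forecaster argued that both partners were electron-poor and that orbital matching would be mediocre. The forecaster concluded that the climb should be a hard one. The forecaster expected the gain from trading two pi bonds for two carbon-oxygen sigma bonds to be largely offset by the lost delocalization and the weak nitrogen-oxygen single bonds of the product. It concluded that the step should still run downhill.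

Now we need a convention: energies are given in electronic energy at ωB97M-V/def2-TZVP//B3LYP-D3(BJ)/def2-SVP in the gas phase, unless something else is named, and a barrier is counted from the separated molecules. On that footing the calculation gives a barrier of 22.5 kcal/mol in electronic energy above the separated molecules at ωB97M-V/def2-TZVP//B3LYP-D3(BJ)/def2-SVP in the gas phase. On the height of the climb, the blind forecast of 27.0 kcal/mol for the barrier in electronic energy above the separated molecules at ωB97M-V/def2-TZVP//B3LYP-D3(BJ)/def2-SVP in the gas phase came out 4.5 kcal/mol too high. For the step as a whole, the calculation arrives at a reaction energy of -18.0 kcal/mol in electronic energy between the separate, relaxed molecules of the two sides at ωB97M-V/def2-TZVP//B3LYP-D3(BJ)/def2-SVP in the gas phase. The blind forecast of -12.0 kcal/mol for the reaction energy in electronic energy between the separate, relaxed molecules of the two sides at ωB97M-V/def2-TZVP//B3LYP-D3(BJ)/def2-SVP in the gas phase came out 6.0 kcal/mol too high.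

So far we have used one zero. A second starting point is the complex of the two partners, for which the computed value is a barrier of 29.1 kcal/mol in electronic energy above the complex of the two partners at ωB97M-V/def2-TZVP//B3LYP-D3(BJ)/def2-SVP in the gas phase. The gap between the two zeros can also be read at the level used for the geometries. Counted from the complex of the two partners the barrier in electronic energy at B3LYP-D3(BJ)/def2-SVP in the gas phase is 9.0 kcal/mol higher than counted from the separated molecules. The depth of the complex is no sharp number here: in a double-zeta basis close partners borrow each other's basis functions, and that lowers both the complex and the transition state by a few kcal/mol against the separated molecules.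

Next, hold the structures still and change the method. With the saddle point and the minima on both sides kept as optimised at B3LYP-D3(BJ)/def2-SVP, the barrier in electronic energy above the separated molecules in the gas phase comes to 16.4 kcal/mol at B3LYP-D3(BJ)/def2-SVP, 20.1 kcal/mol at B3LYP/6-31G(d), 21.5 kcal/mol at B3LYP-D3(BJ)/def2-TZVP, 20.2 kcal/mol at PBE0-D3(BJ)/def2-TZVP and 22.5 kcal/mol at ωB97M-V/def2-TZVP. Taking the shifts one at a time, set against B3LYP-D3(BJ)/def2-SVP, B3LYP/6-31G(d)//B3LYP-D3(BJ)/def2-SVP raises the barrier, counted from the separated molecules, by 3.7 kcal/mol, both in electronic energy in the gas phase. The next comparison is this one: set against B3LYP-D3(BJ)/def2-SVP, B3LYP-D3(BJ)/def2-TZVP//B3LYP-D3(BJ)/def2-SVP raises the barrier, counted from the separated molecules, by 5.1 kcal/mol, both in electronic energy in the gas phase. The third method completes the series: set against B3LYP-D3(BJ)/def2-SVP, PBE0-D3(BJ)/def2-TZVP//B3LYP-D3(BJ)/def2-SVP raises the barrier, counted from the separated molecules, by 3.9 kcal/mol, both in electronic energy in the gas phase.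

The continuum media come at the end. Going from the gas phase to a conductor-like polarizable continuum model of acetonitrile at B3LYP-D3(BJ)/def2-SVP, in electronic energy, raises the barrier, counted from the separated molecules, by 1.6 kcal/mol. Its second model gives this: going from the gas phase to the SMD (solvation model based on density) continuum model of acetonitrile at B3LYP-D3(BJ)/def2-SVP, in electronic energy, moves the barrier, counted from the separated molecules, by 0.1 kcal/mol, which counts as about the same. Toluene is the other solvent, and going from the gas phase to a conductor-like polarizable continuum model of toluene at B3LYP-D3(BJ)/def2-SVP, in electronic energy, moves the barrier, counted from the separated molecules, by 0.9 kcal/mol, which counts as about the same. One model remains, and going from the gas phase to the SMD (solvation model based on density) continuum model of toluene at B3LYP-D3(BJ)/def2-SVP, in electronic energy, moves the barrier, counted from the separated molecules, by 0.4 kcal/mol, which counts as about the same.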